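The question is where the saddle point of the step `C[C:6](C)=[C:5]=O.CC(C(C)C)=[C:7]=[O:2]>>C/C(C(C)C)=[C:7]1\[C:6](C)(C)[C:5](=O)[O:2]1` lies on its path, and where that place stands among the steps of its class.

Between the two ketenes, C6-C7 forms and C5-O2 forms, while C6-C5 drops to a single bond and C7-O2 drops to a single bond.

As drawn, from left to right, this step is a [2+2] cycloaddition of two ketenes to a 4-alkylidene beta-lactone (the diketene type).

One reactant, `C[C:6](C)=[C:5]=O`, is a ketene whose terminal carbon C6 carries two methyl groups. Its central carbon C5 stands between C6 and an oxygen atom that bears no label. The other reactant, `CC(=[C:7]=[O:2])C(C)C`, is also a ketene. Here the labels go to the central carbon C7 and to its oxygen O2, and the terminal carbon stays unlabelled. That terminal carbon carries one methyl group and one isopropyl group.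

The product `C/C(=[C:7]1/[O:2][C:5](=O)[C:6]1(C)C)C(C)C` holds a four-membered ring. Going round it, the atoms are C7, C6, C5 and O2, and O2 is bonded to C7. One ketene gives the ring its carbon-carbon pair, C6 and C5. The other gives its carbon-oxygen pair, C7 and O2. The two new links run crosswise between these pairs: C6 goes to C7, and C5 goes to O2.

Each atom of the ring can now be read off the product. C6 is a quaternary carbon, bonded to its two methyl groups, to C5 and to C7. C5 keeps its unlabelled oxygen as a carbonyl group outside the ring and is bonded to C6 and O2, which makes it the ester carbon of the lactone. O2 has two single bonds, one to C5 and one to C7. C7 is bonded to O2 and C6 and is double-bonded to the carbon that carries the methyl and isopropyl groups. That carbon-carbon double bond stands in the second reactant and in the product alike, and in the product it lies outside the ring. Of the reacting atoms, C5 and C7 carry no alkyl group of their own, and the only alkyl groups directly on a reacting atom are the two methyl groups on C6. The methyl and isopropyl groups sit one carbon away from C7.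

Energies are electronic, at B3LYP-D3(BJ)/def2-SVP in the gas phase, counted from the complex of the two partners; how far a bond has come means the share made of its change in Wiberg bond order between the path's two ends. 27.9 kcal/mol is the barrier, -28.7 kcal/mol the reaction energy. At the saddle point C6-C7 measures 1.77 Å (bond order 0.59) and C5-O2 measures 2.44 Å (bond order 0.11). There the two forming bonds have come 36% of their way on the mean; in its class, 251 steps computed alike, the median is 33% and eight of ten lie between 26% and 44%: this step lies inside that span. Halved at the median of their reaction energies, -30.8 kcal/mol, these steps show a median of 28% at the saddle points of the more downhill half and of 39% in the other half: in this class the bonds have come less far at the saddle points of the more downhill steps; this step is of the less downhill half. Three classes, computed alike and ordered by their median reaction energies, each with that median and, behind it, the median of how far the bonds have come at its saddle points: a 1,3-dipolar cycloaddition of a nitrile oxide to an alkene, 1,461 steps: -34.6 kcal/mol, 26%; this step's class, 251 steps: -30.8 kcal/mol, 33%; an electrocyclic ring opening of a cyclobutene, 210 steps: -9.5 kcal/mol, 45%. Of every 100 steps of this step's class 97 have the bond in C6-C7's place further along at the saddle point, 0 the one in C5-O2's place, and in 3 the two are level or no call can be made; in this step C6-C7 is the further along. A next step of this step's class has 11 points to allow for around the class's median: eight of ten or more of its steps keep within that; less far the more downhill that next step is. At the more reliable ωB97M-V/def2-TZVP the median reaction energy for the 1,3-dipolar cycloaddition of a nitrile oxide to an alkene would be about -45 kcal/mol in place of -34.6 kcal/mol.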